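In `C[S@@:1](=[O:3])[S:6][CH2:7]c1ccc(C#N)cc1`, S1 carries a methyl group, a doubly bonded O3 and S6, and it is drawn with a defined configuration. S6 links S1 to C7, and C7 carries H7, a second hydrogen and a benzene ring with a cyano group para to C7. The step as drawn is `C[S@@:1](=[O:3])[S:6][CH2:7]c1ccc(C#N)cc1>>C[S:1][OH:3].N#Cc1ccc([CH:7]=[S:6])cc1`. As drawn, from left to right, this step is a syn elimination of a thiosulfinate over five centres, giving a thiocarbonyl compound and a sulfenic acid. One molecule gives two here: the sulfenic acid `C[S:1][OH:3]` and the thiocarbonyl compound `N#Cc1ccc([CH:7]=[S:6])cc1`. H7 passes from C7 to O3, so H7-C7 breaks and H7-O3 forms. S6-S1 breaks, and this parts the molecule in two. C7-S6 rises to a double bond, and S1-O3 drops to a single bond. In the sulfenic acid, S1 bears the methyl group and O3, and O3 bears the former H7. In the thiocarbonyl compound, C7 bears the cyano-substituted ring, a hydrogen and S6. Barriers are told in electronic energy, at B3LYP-D3(BJ)/def2-SVP; barriers are heights above the reactant at its lowest located minimum; the structures are the gas-phase ones throughout, and a solvent model is laid on them in single-point calculations. This step's barrier is 14.4 kcal/mol in the gas phase and 14.7 kcal/mol in a conductor-like polarizable continuum model of acetonitrile, and the shift is +0.3 kcal/mol. In the class as counted, 89 steps, a median shift of +0.9 kcal/mol is found, and a span of +0.1 kcal/mol to +1.5 kcal/mol for eight of ten; this step is one of the counted; it lies within that span. If a further step of this class is in question, the class's rule gives that step's barrier in the conductor-like model of acetonitrile as the one in the gas phase plus 0.9 kcal/mol, plus or minus 0.8 kcal/mol, the span's greatest distance from the median; that margin is on the change of medium alone; with 0.8 kcal/mol of margin on 0.9 kcal/mol, eight cases of ten share the sign of the shift, while its size runs from +0.1 kcal/mol to +1.5 kcal/mol. For the step at hand, 14.4 kcal/mol plus 0.9 kcal/mol gives 15.3 kcal/mol, beside 14.7 kcal/mol computed in the conductor-like model of acetonitrile, so that 0.6 kcal/mol lies between the two, inside the margin; without the 0.9 kcal/mol of the rule the gap is 0.3 kcal/mol, the smaller of the two: here the 0.9 kcal/mol takes the estimate further off. A basis as small as def2-SVP describes oxidised sulfur poorly. This step's gas-phase barrier is better taken from ωB97M-V/def2-TZVP, which on the same geometries gives 24.5 kcal/mol.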